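One bond has to be made in `C[C:8]#[N+:9][N-:4][C:6](c1cccc(Cl)c1)=[CH2:2]>>C[C:8]1=[N:9][N:4]=[C:6](c2cccc(Cl)c2)[CH2:2]1`: C8-C2. The drawing marks no bond as broken outright. As drawn, from left to right, this step is a 1,5-electrocyclisation of an N-vinyl nitrile imine.

What else must shift as that bond closes? The reactant bears a formal positive charge on N9 and a formal negative charge on N4. C8 carries a methyl group, C6 carries the chlorophenyl group, and C2 is a methylene end. As drawn, C8-N9 goes from a triple to a double bond, N4-C6 rises to a double bond, and C6-C2 drops to a single bond. The product `CC1=NN=C(c2cccc(Cl)c2)C1` contains a five-membered ring.

How close do the two carbon ends stand at the saddle point? The optimised structure has C8-C2 at 2.41 Å at the transition state, set against C8-C2 at 1.50 Å at the product end of the path.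

How far has each bond moved by then? By bond order is meant the Wiberg bond order in the IAO basis, by charge the IAO charge, at B3LYP-D3(BJ)/def2-SVP. The new bond appears as C8-C2 with a bond order of 0.32 at the transition state, and C8-C2 stands at 26% of its change in bond order. The neighbouring bonds stand as C8-N9 with a bond order of 2.06, N4-C6 with a bond order of 1.29 and C6-C2 with a bond order of 1.51. The link between the two nitrogens is N4-N9 with a bond order of 1.34.

Where on the path does this point lie? The saddle point is early, and along the path the bonds change in one stage.

Does either carbon end change its charge on the way there? For C8 the calculation has 0.02 e on C8 at the reactant end of the path and 0.07 e on C8 at the transition state. For C2 it has -0.37 e on C2 at the reactant end of the path and -0.38 e on C2 at the transition state.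

How high is the climb to this saddle point? Barriers are counted from the minimum at the reactant end of the path; unless something else is named they are given in free energy (harmonic, 1 atm), in the gas phase, at ωB97X-D/def2-TZVP//B3LYP-D3(BJ)/def2-SVP. The calculation gives a barrier of 16.9 kcal/mol in free energy (harmonic, 1 atm) above the minimum at the reactant end of the path at ωB97X-D/def2-TZVP//B3LYP-D3(BJ)/def2-SVP in the gas phase.

And where does the step end? Closing the ring brings a reaction energy of -45.1 kcal/mol in free energy (harmonic, 1 atm) between the minima at the two ends of the path at ωB97X-D/def2-TZVP//B3LYP-D3(BJ)/def2-SVP in the gas phase.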